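`C=C1[C-:3](N)[C:7](=[CH2:6])[N+:5]1(C)N`

The bonds change within a ring of four atoms at the saddle point, and three labelled members of it are C3, C7 and N5. The step starts from `C=C1[C-:3](N)[C:7](=[CH2:6])[N+:5]1(C)N`. As drawn, N5 is an ammonium nitrogen carrying a methyl group and an amino group, C3 is a carbanion carrying an amino group, and C7 stands between them with the exocyclic methylene C6 on it.

What has to happen to reach `C=C([C:3](N)=[C:7]=[CH2:6])[N:5](C)N`? The N5-C7 bond breaks, and with it the ring opens. C7-C3 rises to a double bond. C7 then carries two double bonds in a row, one to C3 and one to C6, and both formal charges of the starting structure are gone. N5 stays on the neighbouring carbon with its methyl and amino groups.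

At which level were the structures found? The saddle point and the minima on both sides of it were optimised at B3LYP-D3(BJ)/def2-SVP in the gas phase. Every other level enters as a single point on those geometries.

How are the energies to be read? The convention is this: unless something else is named, an energy here is an electronic energy at B3LYP-D3(BJ)/def2-SVP in the gas phase, and a barrier is counted from the minimum at the reactant end of the path.

How high is the climb when only N5-C7 is given up, and how does the answer depend on the level that is asked? For the geometry's own level the result is an 8.5 kcal/mol barrier in electronic energy above the minimum at the reactant end of the path at B3LYP-D3(BJ)/def2-SVP in the gas phase. With the dispersion term left out, the calculation has an 8.4 kcal/mol barrier in electronic energy above the minimum at the reactant end of the path at B3LYP/def2-SVP//B3LYP-D3(BJ)/def2-SVP in the gas phase. Next in the row of levels comes a 12.2 kcal/mol barrier in electronic energy above the minimum at the reactant end of the path at M06-2X/def2-TZVP//B3LYP-D3(BJ)/def2-SVP in the gas phase. The fourth level yields an 11.6 kcal/mol barrier in electronic energy above the minimum at the reactant end of the path at ωB97M-V/def2-TZVP//B3LYP-D3(BJ)/def2-SVP in the gas phase.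

What does the ring opening return once the saddle point is passed? The optimisation level finds a reaction energy in electronic energy between the minima at the two ends of the path at B3LYP-D3(BJ)/def2-SVP in the gas phase that comes to -22.6 kcal/mol. Its partner lacking the dispersion term has a reaction energy in electronic energy between the minima at the two ends of the path at B3LYP/def2-SVP//B3LYP-D3(BJ)/def2-SVP in the gas phase that comes to -23.4 kcal/mol. The two remaining levels give, in turn, a reaction energy in electronic energy between the minima at the two ends of the path at M06-2X/def2-TZVP//B3LYP-D3(BJ)/def2-SVP in the gas phase that comes to -20.8 kcal/mol and a reaction energy in electronic energy between the minima at the two ends of the path at ωB97M-V/def2-TZVP//B3LYP-D3(BJ)/def2-SVP in the gas phase that comes to -21.2 kcal/mol.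

How much does the barrier move against the geometry's own level? As for the dispersion term, at B3LYP-D3(BJ)/def2-SVP, in electronic energy, the D3(BJ) dispersion term moves the barrier, counted from the minimum at the reactant end of the path, by 0.1 kcal/mol, which counts as about the same. For the next level, in electronic energy in the gas phase, the change from B3LYP-D3(BJ)/def2-SVP to M06-2X/def2-TZVP//B3LYP-D3(BJ)/def2-SVP raises the barrier, counted from the minimum at the reactant end of the path, by 3.6 kcal/mol. Finally, in electronic energy in the gas phase, the change from B3LYP-D3(BJ)/def2-SVP to ωB97M-V/def2-TZVP//B3LYP-D3(BJ)/def2-SVP raises the barrier, counted from the minimum at the reactant end of the path, by 3.0 kcal/mol.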